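Notes to self on the methylcyclopentadiene plus cyanoacetylene fork. Start with what the drawings show. The diene is `C[C:1]1=[CH:9][CH:2]=[CH:3]C1`: a five-membered ring in which C1 carries the methyl group, C9 and C2 are the inner carbons of the diene, and C3 is the other terminus, bearing only a hydrogen. A methylene group joins C3 back to C1. The alkyne is `N#C[C:7]#[CH:6]`: C7 holds the cyano group and C6 is the terminal carbon with a hydrogen.

Both termini of the diene have to find a carbon of the alkyne, and there are two ways to pair them. In path 1, C1-C6 forms and C3-C7 forms, giving `C[C@:1]12C[C@H:3]([CH:2]=[CH:9]1)[C:7](C#N)=[CH:6]2`; the methyl carbon and the cyano carbon are then not bonded to each other. In path 2, C1-C7 forms and C3-C6 forms, giving `C[C@:1]12C[C@H:3]([CH:2]=[CH:9]1)[CH:6]=[C:7]2C#N`; here the carbon with the methyl group is bonded directly to the carbon with the cyano group. Everything else in the drawings is shared. C9-C2 rises to a double bond, C1-C9 drops to a single bond, C2-C3 drops to a single bond, and the triple bond of the alkyne is drawn as a double bond in the product. In each path the reacting atoms form a ring of six atoms at the saddle point.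

What would one guess from the structures alone? The forecaster reasoned that the methyl group would act as a weak donor and enlarge the top occupied orbital of the diene at the remote terminus, C3. It reasoned that the cyano group would leave the largest empty-orbital coefficient on the remote alkyne carbon, C6. Pairing large with large should then mean joining C3 to C6. The forecaster expected that path 2 would have the lower barrier. It thought the methyl and cyano groups would still be apart at that saddle point, and that the preference would be small.

Convention for the energies: the level is ωB97M-V/def2-TZVP//B3LYP-D3(BJ)/def2-SVP in the gas phase and the energies are given in electronic energy, unless something else is named; a barrier is counted from the separated molecules. On the barriers, the blind forecast that path 2 would have the lower barrier does not hold: the barrier in electronic energy above the separated molecules at ωB97M-V/def2-TZVP//B3LYP-D3(BJ)/def2-SVP in the gas phase on path 2, 15.7 kcal/mol, and that on path 1, 15.4 kcal/mol, are about the same. Stated as a gap, the barrier in electronic energy above the separated molecules at ωB97M-V/def2-TZVP//B3LYP-D3(BJ)/def2-SVP in the gas phase of path 1 and that of path 2 lie 0.3 kcal/mol apart, which counts as about the same. For my own bookkeeping, path 1 and path 2 lie too close to name a winner.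

Next question: how far along is each new bond at the saddle point? For the definitions, bond orders are Wiberg bond orders in the IAO basis and charges are IAO charges, at B3LYP-D3(BJ)/def2-SVP. On path 1, C1-C6 stands at 39% of its change in bond order at the transition state of path 1, and C3-C7 stands at 24% of its change in bond order. As a plain statement of sequence, at the transition state of path 1, C3-C7 is less advanced than C1-C6. On path 2, C3-C6 stands at 47% of its change in bond order at the transition state of path 2, and C1-C7 stands at 13% of its change in bond order. Again, at the transition state of path 2, C1-C7 is less advanced than C3-C6. On the position along the reaction coordinate, the transition state is early in both paths.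

Then the charges on the four atoms that make the new bonds. Path 1 has 0.05 e on C1 at the transition state of path 1 and -0.10 e on C3, and on the alkyne side -0.15 e on C6 and -0.10 e on C7. Path 2 has 0.07 e on C1 at the transition state of path 2 and -0.11 e on C3, with -0.14 e on C6 and -0.12 e on C7 on the alkyne. Setting the unsubstituted diene terminus side by side, the charge on C3 at the transition state of path 2, -0.11 e, and that at the transition state of path 1, -0.10 e, are about the same.

What about the two products? For the reaction energies, the reaction energy in electronic energy between the separate, relaxed molecules of the two sides at ωB97M-V/def2-TZVP//B3LYP-D3(BJ)/def2-SVP in the gas phase on path 2, -40.6 kcal/mol, and that on path 1, -40.0 kcal/mol, are about the same.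

One last thing to keep in mind when rereading these notes is the barrier at the level of the geometries: the barrier in electronic energy above the separated molecules at B3LYP-D3(BJ)/def2-SVP in the gas phase on path 1, 10.2 kcal/mol, is higher than that on path 2, 7.1 kcal/mol.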